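Two bonds have to be made in `[CH:1]#[N+:6][O-:2].FC(F)(F)[C:9](C(F)(F)F)=[O:4]>>FC(F)(F)[C:9]1(C(F)(F)F)[O:2][N:6]=[CH:1][O:4]1`: C1-O4 and O2-C9. The step drawn here, read from left to right, is a 1,3-dipolar cycloaddition of a nitrile oxide to a carbonyl group. No bond has to be broken outright, since every pair of atoms joined on the left stays joined on the right. The three-atom unit is the chain C1, N6, O2 of the nitrile oxide `[CH:1]#[N+:6][O-:2]`, and the two-atom unit is the carbonyl group O4, C9 of the ketone `FC(F)(F)[C:9](C(F)(F)F)=[O:4]`. In the nitrile oxide, C1 is a carbon with one hydrogen and a triple bond to N6, and it carries no other substituent. N6 has two neighbours, C1 and O2, and bears a formal positive charge. O2 is a terminal atom, singly bonded to N6, and bears a formal negative charge. In the ketone, C9 is the carbonyl carbon: it holds a double bond to O4 and two trifluoromethyl groups. O4 is a terminal atom with no other neighbour. The pairing as drawn joins the carbon end of the nitrile oxide, C1, to the carbonyl oxygen O4, and its oxygen end, O2, to the carbonyl carbon C9. Of the bonds already present, C1-N6 drops to a double bond and O4-C9 drops to a single bond. The product holds a new five-membered ring: C9 now bears the ring oxygens O2 and O4 beside its two trifluoromethyl groups, C1 bears O4, its hydrogen and a double bond to N6, and the formal charges on N6 and O2 are gone. Barriers from the separated molecules, in electronic energy, in the gas phase, on geometries optimised at B3LYP-D3(BJ)/def2-SVP. The barrier of this step: 5.7 kcal/mol at B3LYP-D3(BJ)/def2-SVP; 7.5 kcal/mol at ωB97M-V/def2-TZVP; the move, +1.8 kcal/mol. For that change the class's median is +2.0 kcal/mol over 42 steps computed alike; eight of ten lie between +1.5 kcal/mol and +2.7 kcal/mol; this step lies inside that span. In eight of ten or more of these steps the class's median, added to the barrier at B3LYP-D3(BJ)/def2-SVP, gave the barrier at ωB97M-V/def2-TZVP to within 0.7 kcal/mol: on a next step of the class computed alike allow for that much. This step's own sum, 7.7 kcal/mol, misses its barrier at ωB97M-V/def2-TZVP by 0.2 kcal/mol: within the allowance; taken as it is, the barrier at B3LYP-D3(BJ)/def2-SVP misses that at ωB97M-V/def2-TZVP by 1.8 kcal/mol; this step is itself among the 42 steps counted.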